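`[Pd:2]([Cl:3])([CH2:1][CH2:5]c1ccc(/C=C/S(=O)(=O)c2ccc(F)cc2)nc1)<-[P:6](C1CCCCC1)(c1ccccc1-c1c(OC)cccc1OC)C1CCCCC1>>[PdH:2]<-1(<-[CH2:1]=[CH:5]1c1ccc(nc1)/C=C/S(=O)(=O)c1ccc(F)cc1)(<-[P:6](C1CCCCC1)(c1c(-c2c(OC)cccc2OC)cccc1)C1CCCCC1)[Cl:3]`

Read the structure from its fluorine end. A fluorobenzene ring carries a sulfone, the sulfone carries a vinyl link, and that link runs to a pyridine ring. The pyridine ring bears C5, which is bonded to H5 and C1, and C1 is bonded to Pd2. The step is the loss of a beta hydrogen from a palladium alkyl to the metal. The ligands of Pd2 at the start include a dimethoxybiphenylyl dicyclohexylphosphine and chloride. At the start H5 and C5 are held by Pd2 in an agostic contact that is not drawn. As drawn, Pd2-H5 forms, and C5-H5 breaks; C5 joins Pd2 as part of the bound alkene. The origin of both geometries and energies is a neural network potential named OrbMol v2.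

The forecast had the kind of step, the drawing and a short note on the start, and no number. It reasoned that the start was already a tight side-on hold, with H5 on Pd2 and C5-H5 stretched, so that most of the cost of bringing the bond to the metal was paid and only a short slide of H5 from C5 onto Pd2 remained, which pointed to a small barrier. With C1 opposite the phosphine, it placed the agostic site opposite chloride, where the new hydride would face a weak donor and no ligand had to move, while the alkene stayed opposite P6, held less firmly across from so strong a donor. It judged that the large dicyclohexyl biaryl phosphine crowded the metal and favoured the slimmer alkene over the alkyl, which it mistook for branched though the chain is linear, and that a methoxy ring might brush the metal. The electron-poor pyridine ring with its vinyl sulfone seemed to weaken hydride donation a little, yet the new alkene gained conjugation with that ring. Breaking the carbon-hydrogen bond looked nearly repaid by the palladium-hydrogen bond and the hold on the alkene, which made the step slightly uphill. A slightly uphill step suggested a somewhat late saddle, with Pd2-H5 near its final hydride length and C5-H5 well stretched.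

This is one step of the cycle, from a complex taken as already formed. At the start C1 stands across Pd2 from P6, at the end the former H5 from Cl3, and no rearranged form was calculated. OrbMol v2 imitates ωB97M-V/def2-TZVPD, and a small network taught at that level on similar steps corrected the electronic energies. The electronic energies contain no zero-point energy, and a hydrogen moves in this step. What does the calculation give for the energies? The measure is gas-phase electronic energy, from the starting minimum. The computation yields a 1.2 kcal/mol barrier. One starting conformer lies behind the barrier. The guess of 5.0 kcal/mol for the barrier came out 3.8 kcal/mol too high. The second minimum sits 6.3 kcal/mol below the first. The guess of 3.0 kcal/mol for the end minus the start proved 9.3 kcal/mol too high. One barrier of the step, forward or back, is near the error of the method.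

How far does H5 travel? Before the step C5-H5 is 1.22 Å, at the saddle point 1.62 Å. For C5-H5 in the transition structure the forecast came to 1.45 Å, 0.17 Å too short. At the transition state Pd2-H5 is 1.56 Å, after the step 1.50 Å. The guess for Pd2-H5 in the transition structure, 1.60 Å, came out 0.04 Å too long. How does the rest of the frame follow? Pd2-C5 is 2.28 Å before the step and 2.24 Å at the saddle. Pd2-C1 passes from 2.01 Å through 2.11 Å at the saddle point to 2.29 Å. C1-C5 passes from 1.48 Å through 1.41 Å in the transition structure to 1.36 Å. At the transition state Pd2-P6 reads 2.35 Å; it is 2.41 Å before the step and 2.28 Å after the step. At the saddle point Pd2-Cl3 measures 2.39 Å; it is 2.33 Å before the step and 2.45 Å after the step. The angle C1-Pd2-Cl3 reads 91° at the saddle, against 91° before the step and 88° after the step.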